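A: The forecaster could see the drawn structures, the bonds that change, the level, the medium and what was asked, and it could see no number from the calculation.

B: Then start where it started. What is the step?

A: It is this: `C[N+:2](C)([C@@H:4](C1CCC1)[CH:9]=[CH2:5])[O-:7]>>C[N:2](C)[O:7][CH2:5]/[CH:9]=[CH:4]/C1CCC1`.

B: What kind of step is that?

A: The step drawn here, read from left to right, is a [2,3]-Meisenheimer rearrangement of an allylic amine oxide.

B: What is on each side of the arrow?

A: On the left, N2 bears a formal positive charge and carries two methyl groups, the negatively charged O7 and C4. C4 carries the cyclobutyl group and a vinyl group made of C9 and C5. On the right, O7 sits between N2 and C5, and the alkene is drawn trans with the cyclobutyl group on C4. C5-O7 forms and C4-N2 breaks. C5-C9 drops to a single bond and C9-C4 rises to a double bond.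

B: What did the forecaster reason from that drawing?

A: The forecaster reasoned that a charge-separated amine oxide would become a neutral product, and that the new carbon-oxygen bond would be far more stable than the polarised nitrogen-oxygen link, which it mistook for the bond being replaced (nitrogen and oxygen stay bonded, and the bond lost is C4-N2). It concluded that the step would be strongly downhill. A step that strongly downhill should have an early transition state, with the geometry close to the reactant; the forecaster mistakenly took this to imply that both changing bonds would still be long, which follows only for the forming bond, as the breaking one starts out short.

B: And the height of the barrier?

A: The forecaster thought the secondary carbon C4 could bear a little positive character as its bond to nitrogen stretched. It judged that the two methyl groups would make the amine a good leaving fragment. Both features should help to keep the barrier in check.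

B: What did it commit to in the end?

A: It expected one value for the barrier and one length for each of the two bonds. It expected both lengths to lie far from their equilibrium values.

B: Now the calculation. Take the bond to nitrogen.

A: The calculation starts from C4-N2 measuring 1.57 Å at the reactant end of the path and arrives at C4-N2 measuring 2.12 Å at the transition state. The forecast of 2.10 Å for C4-N2 turned out 0.02 Å too short, which counts as a hit.

B: And the bond to oxygen?

A: Here the optimised path has C5-O7 measuring 1.43 Å at the product end of the path, set against C5-O7 measuring 2.31 Å at the transition state. The forecast of 2.05 Å for C5-O7 turned out 0.26 Å too short.

B: Lengths are one measure. What of the bonding itself?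

A: By bond order is meant the Wiberg bond order in the IAO basis, by charge the IAO charge, at B3LYP-D3(BJ)/def2-SVP. The transition state carries C5-O7 with a bond order of 0.24 at the transition state and C4-N2 with a bond order of 0.38. In the allyl chain it has C5-C9 with a bond order of 1.63 and C9-C4 with a bond order of 1.32.

B: How far has each changing bond come?

A: C5-O7 has made 24% of its change in bond order, and C4-N2 has made 55% of its change in bond order. At the transition state, C4-N2 is further along than C5-O7. The two forming and breaking bonds have made 39% of their change in bond order on average at the transition state, and the computed structure has a synchronicity of 0.60 at the transition state. The blind forecast that the transition state would be early holds: the transition state is early.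

B: What happens at the two atoms that start out charged?

A: The oxygen goes with O7 with a charge of -0.71 e at the reactant end of the path and O7 with a charge of -0.49 e at the transition state. The nitrogen goes with N2 with a charge of 0.28 e at the reactant end of the path and N2 with a charge of 0.18 e at the transition state.

B: That leaves the energies. What is the setting?

A: The setting, unless another is named: electronic energy, M06-2X/def2-TZVP//B3LYP-D3(BJ)/def2-SVP, the gas phase, with a barrier measured from the minimum at the reactant end of the path. The step as a whole comes out with a -15.3 kcal/mol reaction energy at M06-2X/def2-TZVP//B3LYP-D3(BJ)/def2-SVP in the gas phase, in electronic energy, between the minima at the two ends of the path.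

B: And how high is the climb to the transition state?

A: Keeping the structures of the saddle point and of the minima on both sides as B3LYP-D3(BJ)/def2-SVP gave them, the barrier in electronic energy above the minimum at the reactant end of the path in the gas phase is 6.6 kcal/mol at B3LYP-D3(BJ)/def2-SVP, 19.0 kcal/mol at M06-2X/6-311+G(d,p), 17.9 kcal/mol at ωB97M-V/def2-TZVP, 12.9 kcal/mol at ωB97X-D/def2-SVP and 19.2 kcal/mol at M06-2X/def2-TZVP. The blind forecast of 21.0 kcal/mol for the barrier in electronic energy above the minimum at the reactant end of the path at M06-2X/def2-TZVP//B3LYP-D3(BJ)/def2-SVP in the gas phase turned out 1.8 kcal/mol too high, which counts as a hit.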